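In `CCN1C[C@H:4]1[CH2:7][OH:9]>>CCN1C[CH2:4]1.[O:9]=[CH2:7]`, where C4-H9 has to be made and O9-H9 and C4-C7 have to be broken, how is the barrier corrected, and what margin belongs to a further step of the same class? A class here gathers steps in which the same bonds change; in this step a carbon-hydrogen bond forms, a carbon-carbon bond breaks, a hydrogen-oxygen bond breaks and a carbon-oxygen single bond becomes a double bond; its fellow members are steps that start from one molecule, from two public data sets, recomputed here. For the class it counts which bonds change and which of them share an atom, nothing else in the molecule; no member has more than 10 non-hydrogen atoms. The reactant is an aziridine, a three-membered ring of one nitrogen and two carbons, with an ethyl group on the nitrogen. The ring carbon C4 is a stereocentre and bears one hydrogen and the side chain, which starts at the methylene carbon C7. C7 bears O9, the oxygen of a hydroxyl group, and H9 is the hydrogen on O9. The other ring carbon is a methylene. O9-H9 breaks and C4-H9 forms, so H9 ends on the ring carbon that carried the side chain. C4-C7 breaks, and this parts the side chain from the ring. C7-O9 rises to a double bond. At the saddle point the reacting atoms C4, C7, O9 and H9 form a ring of four atoms. Two molecules result: an aziridine with two hydrogens on C4, H9 being one of them, and formaldehyde, with its new double bond between C7 and O9. One level throughout, B3LYP-D3(BJ)/def2-SVP, gas phase, geometries and harmonic frequencies included; in this class one molecule passes through the saddle point; each barrier is taken from the minimum at the reactant end of the path. A barrier with zero-point energy is the electronic barrier plus the change in the energy that vibrations retain at absolute zero. A correction of -5.8 kcal/mol leads from this step's barrier of 94.9 kcal/mol in electronic energy to 89.1 kcal/mol with zero-point energy. Over 191 counted steps of the class: a median correction of -4.9 kcal/mol, -5.7 kcal/mol to -3.9 kcal/mol for four in five; this step's correction lies under that range. To estimate a further step of this class, take 4.9 kcal/mol off its electronic barrier and expect to be within 1.0 kcal/mol, as for at least four in five counted steps. Checked on this step itself: 90.0 kcal/mol from the rule, 89.1 kcal/mol from the calculation, a distance of 0.9 kcal/mol, inside the margin; the margin is the greater distance from the median to an end of the range, so a step past the end nearer the median may still fall inside it.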